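`CCC(=O)C(C)(C)[C:4]#[CH:8].C[S:1][OH:9]>>CCC(=O)C(C)(C)/[CH:4]=[CH:8]/[S@:1](C)=[O:9]`

`CC(C)(c1c(F)c(F)c(F)c(F)c1F)[C:4]#[CH:8].C[S:1][OH:9]>>CC(C)(c1c(F)c(F)c(F)c(F)c1F)/[CH:4]=[CH:8]/[S@:1](C)=[O:9]`

Each of the two reactions drawn here, read from left to right, is a syn addition of a sulfenic acid to an alkyne over five centres, giving the vinyl sulfoxide.

What is common to the propanoyl member and the pentafluorophenyl member is the reacting core. The sulfenic acid is the same molecule in each, `C[S:1][OH:9]`, with a methyl group and the hydroxyl group of O9 and H9 on S1. Each alkyne is terminal, with a hydrogen on C8, and its internal carbon, C4, is bonded to a quaternary carbon that bears two methyl groups. The bond changes as drawn are shared as well. The bonds C4-H9 and C8-S1 form and O9-H9 breaks in the same step, with H9 passing from O9 to C4 while S1 attaches to C8. The bond C4-C8 is drawn triple in the alkyne and double in the product, and the bond S1-O9 single in the sulfenic acid and double in the product.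

The one group that differs is the remaining substituent on the quaternary carbon. In the propanoyl member it is a propanoyl group, an ethyl ketone joined through its carbonyl carbon. In the pentafluorophenyl member it is a benzene ring joined through one ring carbon, with a fluorine on each of the other five. This group is further off from the reacting atoms: the quaternary carbon stands between it and C4. Each product is a vinyl sulfoxide in which S1 stands on C8, bearing its methyl group and O9, and the former H9 stands on C4, with S1 and the quaternary carbon drawn on opposite sides of the double bond.

Every barrier below is computed at B3LYP-D3(BJ)/def2-SVP in the gas phase; either member's barrier starts from the separated molecules; no structure is optimised anew for the other kind of energy: geometries and harmonic frequencies are those of B3LYP-D3(BJ)/def2-SVP; gaps of 1.0 kcal/mol or less are left uncalled; for the free energies every molecule counts as an ideal gas at 1 atm and 298.15 K; from two separated molecules a barrier in free energy also counts the free motion that is lost when the two move as one at the saddle point, which the electronic energy leaves out.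

The propanoyl member comes to a barrier of 8.6 kcal/mol in electronic energy, the pentafluorophenyl member to one of 6.5 kcal/mol, a gap of 2.1 kcal/mol with the pentafluorophenyl member as the lower.

In free energy the barrier is 19.7 kcal/mol for the propanoyl member and 17.6 kcal/mol for the pentafluorophenyl member; between the two lies a gap of 2.1 kcal/mol, the pentafluorophenyl member being the lower.

From electronic energy to free energy the propanoyl member's barrier moves by +11.1 kcal/mol and the pentafluorophenyl member's by +11.1 kcal/mol; the gap, the pentafluorophenyl member's barrier less the propanoyl member's, stays at -2.1 kcal/mol: unchanged to the tenth.

Taking the counted pairs of the class together, 212 pairs of 169 reactions, a single barrier moves by a median of 10.8 kcal/mol, the gap of a pair by a median of 0.3 kcal/mol, signs left aside; eight of ten gaps stay within 0.7 kcal/mol; where the gap is called in electronic energy, in 99 pairs, the order holds in free energy in 86, turns in none and is too close to call in 13; the count takes in this pair too.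

When a further pair of the class is taken up, carry the gap over from electronic energy to free energy unchanged and allow 0.7 kcal/mol, which covers eight cases of ten; a barrier by itself moves by 10.8 kcal/mol in the median, at least twice as far as a gap (0.3 kcal/mol); none of these numbers says how accurate the harmonic treatment is.

This pair's own move of the gap, 0.0 kcal/mol, lies within the 0.7 kcal/mol that covers eight cases of ten; the order of the two holds, with the pentafluorophenyl member the lower in electronic energy as in free energy.

How often such an estimate holds was counted on some computed cases of the class; for further cases it may hold less often.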